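`Cl[C:9]1=[C:7](Cl)[CH2:8][C:3](=[O:6])[CH2:2]1`

Look first at what has to break: two bonds, C2-C3 and C8-C3, and both of them end at the carbonyl carbon C3. No bond between two previously unbonded atoms forms anywhere in this reaction. The rest of the work is a reshuffling inside the ring. C2-C9 rises to a double bond, C7-C8 rises to a double bond, and C9-C7 drops to a single bond. C3 leaves with its oxygen O6, and C3-O6, drawn double in the ketone, ends as the triple bond of the small molecule that departs.

Write it out for the chloro member and you have `Cl[C:9]1=[C:7](Cl)[CH2:8][C:3](=[O:6])[CH2:2]1>>[O+:6]#[C-:3].Cl[C:9](=[CH2:2])[C:7](Cl)=[CH2:8]`. You start from the ring `[O:6]=[C:3]1[CH2:2][C:9](Cl)=[C:7](Cl)[CH2:8]1` and you end with `[C-]#[O+]` and the diene `[CH2:2]=[C:9](Cl)[C:7](=[CH2:8])Cl`. Every reactant in this series is a five-membered ring with one carbonyl group and one ring double bond. In every diene that is left, such as `[CH2:2]=[C:9](Cl)[C:7](=[CH2:8])[Si](C)(C)C`, C7 and C9 are the two inner carbons, and C2 and C8 are the methylene ends.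

What differs from member to member? Only the group on C7. C9 carries a chlorine in all four. Now read the other reactants: `CC(C)(C)[C:7]1=[C:9](Cl)[CH2:2][C:3](=[O:6])[CH2:8]1` for tert-butyl, `[O:6]=[C:3]1[CH2:2][C:9](Cl)=[C:7](C(F)(F)F)[CH2:8]1` for trifluoromethyl, `C[Si](C)(C)[C:7]1=[C:9](Cl)[CH2:2][C:3](=[O:6])[CH2:8]1` for trimethylsilyl. Which atom is attached to C7? In the chloro member it is chlorine. In the tert-butyl and trifluoromethyl members it is a carbon, bearing three methyl groups in one case and three fluorines in the other. In the trimethylsilyl member it is silicon, bearing three methyl groups.

Where does that group sit relative to the reacting atoms? C7 is bonded to C8, and C9 is bonded to C2. The varied group therefore stands on the side of C8-C3, and the fixed chlorine stands on the side of C2-C3. In the chloro member, C7 and C9 both carry chlorine. In the other three, C7 and C9 carry different groups.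

That leaves you with some open questions. How high is the barrier in each member? Does the reaction energy change from member to member along with it? And what do the two breaking bonds look like at the transition state?

You need one convention before any energy appears: energies are given in electronic energy at ωB97M-V/def2-TZVP//B3LYP-D3(BJ)/def2-SVP in the gas phase, unless something else is named, and a barrier is counted from the minimum at the reactant end of the path. Now, how high is the climb? The calculation ranks the four members in rising order of the barrier in electronic energy above the minimum at the reactant end of the path at ωB97M-V/def2-TZVP//B3LYP-D3(BJ)/def2-SVP in the gas phase: the trifluoromethyl member, 56.4 kcal/mol, and the trimethylsilyl member, 56.7 kcal/mol, about the same; the chloro member, 58.1 kcal/mol; the tert-butyl member, 59.8 kcal/mol. Across the series, that amounts to a range of 3.4 kcal/mol between the lowest and the highest value of the barrier in electronic energy above the minimum at the reactant end of the path at ωB97M-V/def2-TZVP//B3LYP-D3(BJ)/def2-SVP in the gas phase in the series.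

Take one other quantity at a time, beginning with the two ends of the path. What lies between the reactant and the products? For these four members, in rising order of the reaction energy in electronic energy between the minima at the two ends of the path at ωB97M-V/def2-TZVP//B3LYP-D3(BJ)/def2-SVP in the gas phase: the trifluoromethyl member, 24.9 kcal/mol, and the chloro member, 25.6 kcal/mol, and the trimethylsilyl member, 25.7 kcal/mol, and the tert-butyl member, 25.8 kcal/mol, about the same.

Now go to the saddle point itself, and look at the two bonds to C3. Begin with the chloro member: C2-C3 at the transition state of the chloro member, 2.13 Å, and C8-C3, 2.13 Å, are about the same. Put a tert-butyl group on C7, and C2-C3 at the transition state of the tert-butyl member, 2.13 Å, and C8-C3, 2.11 Å, are about the same. What about the remaining two members? C2-C3 at the transition state of the trifluoromethyl member, 2.16 Å, is longer than C8-C3, 2.10 Å, and C8-C3 at the transition state of the trimethylsilyl member, 2.09 Å, is shorter than C2-C3, 2.16 Å.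

Lengths are one measure, and bond orders are another. A word on the second: by bond order is meant the Wiberg bond order in the IAO basis, at B3LYP-D3(BJ)/def2-SVP. What do the two breaking bonds look like by that measure? C2-C3 and C8-C3 are about equally far along at the transition state of the trifluoromethyl member, and C2-C3 and C8-C3 are about equally far along at the transition state of the trimethylsilyl member. Turn to the other pair: at the transition state of the tert-butyl member, C2-C3 and C8-C3 are about equally far along, and C8-C3 and C2-C3 are about equally far along at the transition state of the chloro member.

How much of the change has happened by that point? The two breaking bonds have made 58% of their change in bond order on average at the transition state of the chloro member, and the two breaking bonds have made 58% of their change in bond order on average at the transition state of the tert-butyl member. For the other pair, the two breaking bonds have made 58% of their change in bond order on average at the transition state of the trifluoromethyl member, and the two breaking bonds have made 58% of their change in bond order on average at the transition state of the trimethylsilyl member.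

How evenly do the two bonds change? Here you have a synchronicity of 1.00 at the transition state of the chloro member and a synchronicity of 0.99 at the transition state of the tert-butyl member. Next come a synchronicity of 0.97 at the transition state of the trifluoromethyl member and a synchronicity of 0.97 at the transition state of the trimethylsilyl member.

One question remains: where on the path does the saddle point lie? In the calculation, the transition state is central in all four members.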